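`COCc1cccc([C:7]#[N+:1][S-:8])c1.Cl[C:3]#[CH:9]>>COCc1cccc(-[c:7]2[n:1][s:8][c:3](Cl)[cH:9]2)c1`

`CC(=O)c1cccc([C:7]#[N+:1][S-:8])c1.Cl[C:3]#[CH:9]>>CC(=O)c1cccc(-[c:7]2[n:1][s:8][c:3](Cl)[cH:9]2)c1`

One class holds both reactions shown: taken from left to right as drawn, either one is a 1,3-dipolar cycloaddition of a nitrile sulfide to an alkyne.

The single change between the two structures is one substituent on the benzene ring: a methoxymethyl group in the methoxymethyl member, an acetyl group in the acetyl member. The left-hand side of each reaction holds two separate molecules. One is the aryl nitrile sulfide, in which the benzene ring bears C7, C7 is triple-bonded to N1, and N1 is bonded to S8, with a positive formal charge on N1 and a negative formal charge on S8. The other is chloroacetylene, with the triple bond C9-C3, chlorine on C3 and hydrogen on C9. The right-hand side of each reaction is one neutral molecule containing a new five-membered ring with one nitrogen and one sulfur. This ring runs through C7, N1, S8, C3 and C9 and closes back to C7. Two bonds form, C7-C9 and S8-C3, and no bond breaks as drawn; C7-N1 and C9-C3, triple on the left-hand side, are ring bonds on the right-hand side, and both formal charges are gone. On both sides, the changed group is bonded to the ring carbon meta to the one bearing C7, so it stands further off: on none of the atoms whose bonds change and next to none of them. The atom attached to that ring carbon is a methylene carbon in the methoxymethyl member and a carbonyl carbon in the acetyl member.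

Reaction energies are ranked with their signs, the more negative being the lower, and not ranked at 1.0 kcal/mol or less apart; one definition serves both members: right-hand side less left-hand side, taken between the separate, relaxed molecules of the two sides; reactants and products keep the structures optimised at B3LYP-D3(BJ)/def2-SVP, where their harmonic frequencies are computed as well; the four reaction energies are computed at B3LYP-D3(BJ)/def2-SVP for the gas phase; in the zero-point-corrected energy each molecule's electronic energy is raised by the zero-point energy of its harmonic vibrations. The reaction energies in electronic energy are -84.3 kcal/mol (the methoxymethyl member) and -85.4 kcal/mol (the acetyl member), so that the acetyl member lies 1.1 kcal/mol lower. In the zero-point-corrected energy, -80.3 kcal/mol is computed as the reaction energy of the methoxymethyl member, -81.4 kcal/mol as that of the acetyl member; the two differ by 1.1 kcal/mol, with the acetyl member the lower. The difference, the acetyl member's reaction energy less the methoxymethyl member's, is what a formal exchange would cost or give: the acetyl member's reaction forwards together with the methoxymethyl member's backwards. As the kind of energy changes, the methoxymethyl member's reaction energy shifts by +4.0 kcal/mol, the acetyl member's by +4.0 kcal/mol: the difference stays at -1.1 kcal/mol, the same to the tenth. For 434 counted pairs from 325 reactions of the class, a pair's difference changes by a median of 0.1 kcal/mol, against 4.1 kcal/mol for a reaction energy alone, both as sizes; in eight pairs out of ten the change is 0.3 kcal/mol or less; ranking is possible in electronic energy for 229 pairs: in the zero-point-corrected energy the ranking comes out the same in 218, opposite in none, too close to call in 11; this pair is one of the pairs counted for the class. If a further pair from the class is to be judged, the difference in the zero-point-corrected energy can be put equal to the one in electronic energy, a rule that is off by 0.3 kcal/mol or less eight times out of ten; in 218 of the 229 ranked pairs the lower member stays the same; one reaction energy alone shifts by 4.1 kcal/mol in the median, at least double the 0.1 kcal/mol of a difference; whether the harmonic treatment is right in itself, these counts do not say. The rule holds exactly here: the difference is the same to the tenth at both settings; in electronic energy as in the zero-point-corrected energy, the lower reaction energy belongs to the acetyl member.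

How often such an estimate holds was counted on some computed cases of the class; for further cases it may hold less often.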